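`COc1cccc([S@:7](=O)[O:8][C:5](C)(C)[C:3]#[CH:1])c1`

The bonds to make and break, C1-S7 and C5-O8, both stand in this reaction as drawn: `COc1cccc([S@:7](=O)[O:8][C:5](C)(C)[C:3]#[CH:1])c1>>COc1cccc([S:7](=O)([CH:1]=[C:3]=[C:5](C)C)=[O:8])c1`. The step drawn here, read from left to right, is a [2,3] rearrangement of a propargyl sulfinate to an allenyl sulfone. What do you have on the left? An ester of a sulfinic acid: S7 carries a benzene ring with a methoxy group meta to it, a doubly bonded oxygen and O8, and the reactant is drawn with a defined configuration at S7. O8 links S7 to C5. C5 bears two methyl groups and C3, and C3 is triple-bonded to C1, the alkyne end, which carries one hydrogen. And on the right? A sulfone: S7 has two doubly bonded oxygens, one of them O8, plus the benzene ring and C1. Which bond is new? C1-S7 forms, joining the alkyne end to sulfur, and C5-O8 breaks. What happens along the carbon chain? C3-C5 rises to a double bond, and C1-C3 is drawn triple in the reactant and double in the product. C1, C3 and C5 make up the allene, with the two methyl groups on C5 and the hydrogen and the sulfonyl sulfur on C1. O8-S7 rises to a double bond. Where do you find the reacting atoms at the saddle point? In a ring of five atoms: S7, O8, C5, C3 and C1. Barriers are heights above the reactant at its lowest located minimum; all barriers rest on electronic energies from B3LYP-D3(BJ)/def2-SVP; every structure stays as optimised in the gas phase; a solvent model changes the energy alone. For this step a barrier of 30.0 kcal/mol in the gas phase stands beside one of 28.5 kcal/mol in a conductor-like polarizable continuum model of acetonitrile: the change of medium shifts the barrier by -1.5 kcal/mol. Looking at all 85 counted steps of this class, the same change of medium shifts the barrier by -1.9 kcal/mol in the median, and by -3.0 kcal/mol to -1.3 kcal/mol in eight of ten; this step does not belong to those counted and lies within that span. Should a further step of the class come up, its barrier in the gas phase less 1.9 kcal/mol stands for the one in the conductor-like model of acetonitrile, the margin being 1.1 kcal/mol, the span's greatest distance from the median; what the margin covers is the shift's spread among the counted steps, not a model's error; more than half of the median shift is margin here (1.1 kcal/mol of 1.9 kcal/mol): the direction carries to a further step, the size much less so. On the present step 30.0 kcal/mol less 1.9 kcal/mol comes out at 28.1 kcal/mol; computed in the conductor-like model of acetonitrile, the barrier is 28.5 kcal/mol, and that leaves 0.4 kcal/mol, inside the margin; with nothing taken off the gap would be 1.5 kcal/mol.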